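Here is the molecule: `[CH2:4]1CC(Cc2ccccc2)C[CH2:5][N:6]1[C:7]([C@@H:2]([CH2:1]C(C)C)Cl)=[O:3]` Start at the branched end, where a pair of methyl groups share one carbon. That carbon leads to the methylene C1, then to C2, which carries the chlorine, and then to the carbonyl carbon C7 with its oxygen O3. C7 is bonded to N6, the nitrogen of a piperidine ring, where the methylenes C4 and C5 flank N6 and a benzyl group sits at the ring position opposite it. The moving part is C7-N6. The step is a rotation about the carbon-nitrogen bond of a tertiary amide. The same drawing serves for start and end, with every bond kept. Geometries and energies rest on the neural network potential OrbMol v2.

A blind forecaster was given the kind of step, the drawing and a short note on the start, and no number. It reasoned that the nitrogen lone pair fed into the carbonyl and gave C7-N6 partial double bond character, and that at the saddle point the lone pair lay roughly in the carbonyl plane with the nitrogen pyramidal, which lost that sharing and stretched the axis toward an ordinary single bond. It held that the gas phase offered nothing to support the polar form, which pointed to a barrier of middling height. It reckoned that the chlorine on C2 pulled electrons and made the carbonyl hungrier for the lone pair, nudging the barrier up. It also reckoned that the branched substituent on C2 pressed on the nearby ring methylene at the start and eased at the saddle point, nudging the barrier down, and it let these effects cancel. Seeing C4 and C5 as equivalent by connectivity, it judged that the end differed from the start only through the distant influence of the stereocentre at C2 on the benzyl orientation, and it placed the end almost level with the start, a shade above.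

Now for what the calculation found. Gas-phase electronic energy is meant, measured from the starting form, where nothing else is named. The path crosses a saddle point 17.1 kcal/mol above the start in electronic energy. The path was followed from a single starting conformer. The guess for the barrier in electronic energy, 15.0 kcal/mol, ended up 2.1 kcal/mol too low. The same step carries a free energy barrier of 15.8 kcal/mol at 298 K and one atmosphere (low modes after Grimme). The end lies 2.4 kcal/mol below the start in electronic energy. In free energy at 298 K, end minus start is -2.6 kcal/mol. On the end minus the start in electronic energy the forecaster offered 0.2 kcal/mol, which is 2.6 kcal/mol too high. The end sits behind a barrier of 19.5 kcal/mol in electronic energy for the way back. OrbMol v2 mimics ωB97M-V/def2-TZVPD.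

Next, follow the ring methylenes around the axis. At the start C4 stands on the side of O3, and at the end C5 does. At the transition state the torsion O3-C7-N6-C4 comes to 65°; it is about 0° at the start and about 170° at the end. The torsion O3-C7-N6-C5 passes from about -160° through -64° at the saddle point to about 5°. At the saddle point C4 and C5 straddle the carbonyl plane and lean toward O3. Only one of the two ways over the top was followed. Look then at the acyl side, where the chlorine-bearing carbon sits: a turn about C2-C7 comes with the motion. At the start the torsion angle C1-C2-C7-O3 is about 70°, at the transition state -4°, at the end about -100°. C7-C2 comes to 1.52 Å at the saddle, against 1.54 Å at the start and 1.53 Å at the end. Last, come back to the nitrogen. At the start the total of the bond angles around N6 is 358°, at the saddle point about 340°, at the end 358°. C7-N6 passes from 1.36 Å at the start to 1.43 Å at the transition state and to 1.36 Å at the end. The forecast of 1.45 Å for the axis at the saddle point was 0.02 Å too long.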